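Read the cation `CC[C:8]([C:4](=[OH+])[CH:5]=[CH2:9])=[CH2:1]` from its centre. C4 carries the protonated oxygen, which bears the formal positive charge, and it is bonded to C5 and C8. C5 belongs to a vinyl group that ends in the methylene carbon C9. C8 carries an ethyl group and a double bond to the methylene carbon C1. The two methylene ends, C1 and C9, are the atoms that meet.

What does the step make of this chain? The product `CC[C:8]1=[C:4](O)[CH+:5][CH2:9][CH2:1]1` has a five-membered ring. One bond forms, C9-C1, and it closes that ring. C9-C5 drops to a single bond, and so do C8-C1 and the bond from C4 to oxygen, while C4-C8 rises to a double bond. In the drawn product the hydroxyl group stands on C4, the ethyl group stands on C8, and the formal positive charge stands on C5.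

Where were the structures found? The saddle point and the minima on both sides were optimised at B3LYP-D3(BJ)/def2-SVP, and every other level named here is a single point on those geometries.

How high is the barrier on this surface, and what is the reaction energy? Barriers are counted from the reactant at its lowest located minimum; unless something else is named they are given in electronic energy, in the gas phase, at B3LYP-D3(BJ)/def2-SVP. The calculation finds a barrier in electronic energy above the reactant at its lowest located minimum at B3LYP-D3(BJ)/def2-SVP in the gas phase that comes to 16.1 kcal/mol. For the step as a whole it has a reaction energy in electronic energy between the separate, relaxed molecules of the two sides at B3LYP-D3(BJ)/def2-SVP in the gas phase that comes to -12.9 kcal/mol.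

Those two numbers belong to one level, and the question now is what the others make of the same structures. What does B3LYP/6-31G(d) give? On those geometries the step has a barrier in electronic energy above the reactant at its lowest located minimum at B3LYP/6-31G(d)//B3LYP-D3(BJ)/def2-SVP in the gas phase that comes to 16.1 kcal/mol. For the two sides it has a reaction energy in electronic energy between the separate, relaxed molecules of the two sides at B3LYP/6-31G(d)//B3LYP-D3(BJ)/def2-SVP in the gas phase that comes to -12.7 kcal/mol. Going from B3LYP-D3(BJ)/def2-SVP to B3LYP/6-31G(d)//B3LYP-D3(BJ)/def2-SVP, in electronic energy in the gas phase, moves the barrier, counted from the reactant at its lowest located minimum, by 0.0 kcal/mol, which counts as about the same.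

What about PBE0-D3(BJ)/def2-SVP, which keeps the basis set of the geometries' own level? On the same geometries the step has a barrier in electronic energy above the reactant at its lowest located minimum at PBE0-D3(BJ)/def2-SVP//B3LYP-D3(BJ)/def2-SVP in the gas phase that comes to 13.8 kcal/mol. The two sides are set apart by a reaction energy in electronic energy between the separate, relaxed molecules of the two sides at PBE0-D3(BJ)/def2-SVP//B3LYP-D3(BJ)/def2-SVP in the gas phase that comes to -19.5 kcal/mol. Going from B3LYP-D3(BJ)/def2-SVP to PBE0-D3(BJ)/def2-SVP//B3LYP-D3(BJ)/def2-SVP, in electronic energy in the gas phase, lowers the barrier, counted from the reactant at its lowest located minimum, by 2.3 kcal/mol.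

What does M06-2X/def2-TZVP, which differs from the geometries' own level in both its functional and its basis set, give for the same step? On those geometries the calculation yields a barrier in electronic energy above the reactant at its lowest located minimum at M06-2X/def2-TZVP//B3LYP-D3(BJ)/def2-SVP in the gas phase that comes to 15.7 kcal/mol. For the two sides it yields a reaction energy in electronic energy between the separate, relaxed molecules of the two sides at M06-2X/def2-TZVP//B3LYP-D3(BJ)/def2-SVP in the gas phase that comes to -13.4 kcal/mol. Going from B3LYP-D3(BJ)/def2-SVP to M06-2X/def2-TZVP//B3LYP-D3(BJ)/def2-SVP, in electronic energy in the gas phase, moves the barrier, counted from the reactant at its lowest located minimum, by 0.3 kcal/mol, which counts as about the same.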